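What can be read off the drawing before anything is assumed? The starting structure is `N#C[C:4]1=[C:9](c2c(F)c(F)c(F)c(F)c2F)[C@@H:2]2O[C@H:5]1[CH:6]=[CH:1]2`. C4 carries the cyano group and C9 carries the pentafluorophenyl ring, and the two are drawn joined by a double bond. C1 and C6 carry hydrogen alone and form the other double bond of the bicycle. C2 and C5 are the bridgeheads: both hold the oxygen, C2 is bonded to C9 and C1, and C5 is bonded to C4 and C6. Each bridgehead sits next to one substituted carbon and one bare carbon.

Which bonds have to go? There are two ways to take this skeleton apart, and each removes one carbon bridge. One way breaks C2-C9 and C5-C4: `N#C[C:4]1=[C:9](c2c(F)c(F)c(F)c(F)c2F)[C@@H:2]2O[C@H:5]1[CH:6]=[CH:1]2>>N#C[C:4]#[C:9]c1c(F)c(F)c(F)c(F)c1F.o1[cH:2][cH:1][cH:6][cH:5]1`. It gives unsubstituted furan and an alkyne that holds both substituents, and C4-C9 is drawn triple in that alkyne. The other way breaks C2-C1 and C5-C6: `N#C[C:4]1=[C:9](c2c(F)c(F)c(F)c(F)c2F)[C@H:2]2O[C@@H:5]1[CH:6]=[CH:1]2>>N#C[c:4]1[c:9](-c2c(F)c(F)c(F)c(F)c2F)[cH:2]o[cH:5]1.[CH:1]#[CH:6]`. It gives acetylene, drawn with a triple C1-C6, and a furan that keeps the cyano group and the pentafluorophenyl ring. The starting structures drawn for the two ways are mirror images, but either enantiomer can take either path.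

What would one predict from these structures alone? The forecaster reasoned that both ways would gain a furan ring and an alkyne. It reasoned that the pull toward products would be broadly alike and that the difference would have to come from the transition states. The forecaster thought that the cyano group and the pentafluorophenyl ring would stabilize a developing charge separation on the way that breaks the bonds to C4 and C9. It argued that an electron-poor alkyne leaving an electron-rich furan would be a matched polarity. The forecaster expected that the way giving acetylene would have no such polar help. The forecaster expected that the way giving furan and the activated alkyne would have the clearly lower barrier, and it guessed a figure for the gap.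

For the energies, the level is ωB97M-V/def2-TZVP//B3LYP-D3(BJ)/def2-SVP in the gas phase and the energies are given in electronic energy, unless something else is named; a barrier is counted from the reactant at its lowest located minimum. The blind forecast that the loss of more substituted bridge path would have the lower barrier holds: the barrier in electronic energy above the reactant at its lowest located minimum at ωB97M-V/def2-TZVP//B3LYP-D3(BJ)/def2-SVP in the gas phase on the loss of more substituted bridge path, 38.8 kcal/mol, is lower than that on the loss of less substituted bridge path, 43.2 kcal/mol. Now the width of the gap. The blind forecast of 8.0 kcal/mol for the gap by which the loss of more substituted bridge path would lie below the other, both barriers taken in electronic energy above the reactant at its lowest located minimum at ωB97M-V/def2-TZVP//B3LYP-D3(BJ)/def2-SVP in the gas phase, came out 3.6 kcal/mol too large.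

A barrier alone leaves open what the atoms are doing at the top. What has to be known next is how far each pair of breaking bonds has opened. For the bond changes, the bond orders are of Wiberg's kind, in the IAO basis, at B3LYP-D3(BJ)/def2-SVP. Take the way that releases furan. Its saddle point shows 2.12 Å for C2-C9 and 2.22 Å for C5-C4 at the transition state of the loss of more substituted bridge path. In the bond orders, C2-C9 stands at 57% of its change in bond order, and C5-C4 stands at 64% of its change in bond order.

Now the way that releases acetylene. Here the saddle point shows 2.20 Å for C2-C1 and 2.12 Å for C5-C6 at the transition state of the loss of less substituted bridge path. On the bond-order scale, C2-C1 stands at 62% of its change in bond order, and C5-C6 stands at 58% of its change in bond order. Where do these saddle points sit along their paths? The transition state is late in both paths.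

What is left is the comparison of the two ways. The loss of more substituted bridge path is favoured over the loss of less substituted bridge path, of the paths computed. How far apart do the two barriers stand? The barrier in electronic energy above the reactant at its lowest located minimum at ωB97M-V/def2-TZVP//B3LYP-D3(BJ)/def2-SVP in the gas phase of the loss of less substituted bridge path lies 4.4 kcal/mol above that of the loss of more substituted bridge path.

Do the two product sides differ in energy? The reaction energy in electronic energy between the separate, relaxed molecules of the two sides at ωB97M-V/def2-TZVP//B3LYP-D3(BJ)/def2-SVP in the gas phase on the loss of more substituted bridge path, 19.4 kcal/mol, and that on the loss of less substituted bridge path, 18.7 kcal/mol, are about the same. One check remains: the same two barriers from the method that supplied the geometries. The barrier in electronic energy above the reactant at its lowest located minimum at B3LYP-D3(BJ)/def2-SVP in the gas phase on the loss of more substituted bridge path, 31.3 kcal/mol, is lower than that on the loss of less substituted bridge path, 39.9 kcal/mol.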